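`ClC=[C:5]=[O:9].CC[C:7](C)=[C:2]=O`

Chlorine sits on the carbon next to C5, and an ethyl and a methyl group sit on C7, in the step `ClC=[C:5]=[O:9].CC[C:7](C)=[C:2]=O>>CC[C@:7]1(C)/[C:5](=C/Cl)[O:9][C:2]1=O`. The step drawn here, read from left to right, is a [2+2] cycloaddition of two ketenes to a 4-alkylidene beta-lactone (the diketene type). One reactant, `[O:9]=[C:5]=CCl`, is chloroketene, with C5 as its central carbon and O9 as its oxygen. The other reactant, `CC[C:7](C)=[C:2]=O`, is ethylmethylketene, with C2 as its central carbon and C7 as its terminal carbon. The product, `CC[C@@:7]1(C)[C:2](=O)[O:9]/[C:5]1=C\Cl`, is a single molecule that holds every atom of both reactants, and its four-membered ring contains three carbons and one oxygen. Two bonds form between the reactants. C7-C5 is a new carbon-carbon bond, from the terminal carbon of ethylmethylketene to the central carbon of chloroketene. C2-O9 is a new carbon-oxygen bond, from the central carbon of ethylmethylketene to the oxygen of chloroketene. Inside ethylmethylketene, C7-C2 drops to a single bond; inside chloroketene, C5-O9 drops to a single bond. In the lactone, C2 is the carbonyl carbon and O9 is the ester oxygen, an atom that chloroketene brings to the ring. C7 is a stereocentre in the product, drawn as one enantiomer. The exocyclic double bond at C5 is drawn Z, with chlorine and O9 on the same side. Everything here is at B3LYP-D3(BJ)/def2-SVP in the gas phase, the geometries and harmonic frequencies too; the class is one in which two molecules become one; both reaction energies are differences between the separate, relaxed molecules of the two sides, product side less reactant side. This step has an electronic reaction energy of -38.2 kcal/mol; with zero-point energy it stands at -34.2 kcal/mol: a correction of +4.0 kcal/mol. The correction is a change in zero-point energy, the energy that every vibration keeps even at absolute zero: one molecule made from two has more vibrations than the two had together. Taking every class together, over 22,029 computed steps in which two molecules become one, none larger than 28 non-hydrogen atoms, the middle one of the corrections is +4.5 kcal/mol; four in five stay between +3.4 kcal/mol and +5.6 kcal/mol; for a step whose class is not counted, that gives: electronic reaction energy plus 4.5 kcal/mol, margin 1.1 kcal/mol. That count is mostly of cycloadditions, though, and a whole class of any kind can lie outside its margin. Within the class, over 134 counted steps, the correction has its median at +4.1 kcal/mol; +3.8 kcal/mol to +4.7 kcal/mol holds four of five; the step told here stands inside that range. Knowing the class sharpens the estimate: add 4.1 kcal/mol to the electronic reaction energy of a further step to reach the one with zero-point energy, margin 0.6 kcal/mol, as far as that range reaches from the median; neither margin says how accurate a reaction energy is at this level: each measures the spread of the correction. For this step the coarser estimate is -33.7 kcal/mol, the computed value -34.2 kcal/mol: 0.5 kcal/mol away, inside the coarser rule's margin of 1.1 kcal/mol. The class's rule, worked likewise: -38.2 kcal/mol plus 4.1 kcal/mol gives -34.1 kcal/mol, 0.1 kcal/mol from the computed -34.2 kcal/mol, inside the class's margin of 0.6 kcal/mol; of the two the class's rule lands nearer.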